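`O=[N+]([O-])c1cccc([CH2:2][C:7](=[O:3])[N-:9][Cl:8])c1`

C2-N9 forms in this step. C2-C7 breaks. N9-Cl8 breaks as well. The step as drawn is `O=[N+]([O-])c1cccc([CH2:2][C:7](=[O:3])[N-:9][Cl:8])c1>>O=[N+]([O-])c1cccc([CH2:2][N:9]=[C:7]=[O:3])c1.[Cl-:8]`. The step drawn here, read from left to right, is a Hofmann rearrangement of an N-haloamide anion to an isocyanate and a halide ion.

Start with the left side of the drawing. C2 is a methylene carbon with two hydrogens. It hangs on a benzene ring that also carries a nitro group, and its other bond goes to the carbonyl carbon C7. C7 holds O3 by a double bond and N9 by a single bond. N9 carries the negative charge and Cl8.

Now the right side. C2 stands on N9, C7 sits between N9 and O3 with a double bond to each, and Cl8 has left as a free chloride ion with the negative charge. The ring and the nitro group are drawn unchanged. So C2 has to trade a bond to carbon for a bond to nitrogen, chlorine has to leave N9, and C7-N9 rises to a double bond. The drawing shows the two ends of the step and nothing between them.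

For the path itself, barriers are counted from the minimum at the reactant end of the path; unless something else is named they are given in electronic energy, in a conductor-like polarizable continuum model of water, at B3LYP-D3(BJ)/ma-def2-SVP (with p functions on hydrogen); the geometries were optimised in that medium too. Bond orders are Wiberg bond orders in the IAO basis.

The atoms to watch are C2, C7, N9 and Cl8. 2% into the stretch of the path in which the bonds change, the electronic energy at B3LYP-D3(BJ)/ma-def2-SVP (with p functions on hydrogen) in a conductor-like polarizable continuum model of water stands at 4.8 kcal/mol above the minimum at the reactant end of the path; C2-N9 is 2.33 Å long (bond order 0.04), C2-C7 is 1.58 Å long (0.87), N9-Cl8 is 1.99 Å long (0.83).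

Where does the transition state lie? The transition state lies at 37% of the stretch of the path in which the bonds change.

How high is the climb to it? The calculation gives a barrier in electronic energy above the minimum at the reactant end of the path at B3LYP-D3(BJ)/ma-def2-SVP (with p functions on hydrogen) in a conductor-like polarizable continuum model of water that comes to 15.0 kcal/mol. Beside it stands a barrier in electronic energy above the minimum at the reactant end of the path at ωB97M-V/def2-TZVP//B3LYP-D3(BJ)/ma-def2-SVP (with p functions on hydrogen) in a conductor-like polarizable continuum model of water that comes to 22.4 kcal/mol.

At the top of the climb, which of the three bonds has moved the furthest? At the transition state, N9-Cl8 is further along than C2-N9, and at the transition state, N9-Cl8 is further along than C2-C7.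

How far have the three bonds come on the whole? The three forming and breaking bonds have made 44% of their change in bond order at the transition state, on average: by that measure (under 40% early, over 60% late) it is central; where it lies on the way, in per cent of the stretch, is another measure.

Do the three bonds change together or one after the other? Along the path C2-N9 lags behind N9-Cl8. Bond by bond, N9-Cl8 reaches half of its change at 30% of the stretch of the path in which the bonds change, C2-C7 reaches half of its change at 42% of that stretch and C2-N9 reaches half of its change at 56% of that stretch. The path has a single stage.

Now look again at C2, C7, N9 and Cl8 on the other side of the top. 76% into the stretch of the path in which the bonds change, the electronic energy at B3LYP-D3(BJ)/ma-def2-SVP (with p functions on hydrogen) in a conductor-like polarizable continuum model of water stands at 11.1 kcal/mol below the minimum at the reactant end of the path; C2-N9 is 1.71 Å long (bond order 0.73), C2-C7 is 2.08 Å long (0.12), N9-Cl8 is 2.89 Å long (0.01).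

The point at 76% of that stretch is not the path's end: its energy stands 30.9 kcal/mol above the minimum at the product end of the path. The step comes with a -42.0 kcal/mol reaction energy in electronic energy between the minima at the two ends of the path at B3LYP-D3(BJ)/ma-def2-SVP (with p functions on hydrogen) in a conductor-like polarizable continuum model of water. With the geometries unchanged, a better level, ωB97M-V/def2-TZVP, gives this step a reaction energy of -35.0 kcal/mol.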